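The first thing the eye meets in `C[c:3]1[n:8][n:1](C#N)[c:6](=O)[o:2]1>>C[C:3]#[N+:8][N-:1]C#N.O=[C:6]=[O:2]` is a five-membered ring with a methyl group on C3 and a cyano group on N1. The forecaster thought that this ring would split into a three-atom dipole and a small stable molecule. As drawn, from left to right, this step is a loss of carbon dioxide from a 1,3,4-oxadiazol-2(3H)-one to a nitrile imine.

The drawing fixes the connections. O2 lies between C3 and C6, N8 lies between C3 and N1, and C6 carries an exocyclic oxygen as a carbonyl group. The two bonds drawn as breaking are C3-O2 and N1-C6, and they share no atom. On the right of the arrow, C3, N8 and N1 remain joined in one fragment, and C6 leaves with its two oxygens as carbon dioxide.

The forecaster reasoned that the cyano group on N1 would make negative character on that nitrogen comfortable as N1-C6 stretched. It reasoned that the carbonyl on C6 would welcome leaving as part of a linearizing carbon dioxide. C3-O2 was thought to keep some ester-like character for longer, since O2 would stay bonded to the carbonyl carbon and C3 would have to reorganize into a nitrile carbon. The forecaster concluded that N1-C6 would be the longer of the two bonds at the transition state, with C3-O2 somewhat shorter.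

For the energy, the forecaster argued that the reactant ring would start out with partial delocalization in an ester-amide framework. It reasoned that the nitrile imine would be a high-energy product, and mistakenly took it to be further destabilized by the cyano group, which in fact stabilizes the negative charge on N1. It judged that the great stability of carbon dioxide would compensate only in part. The forecaster concluded that the step would demand strong heating. It reasoned that the fragments would already be well formed at the transition state, with both bonds elongated; it concluded that the transition state would stand at a central position on the path.

The calculation starts from a ring with a C3-O2 distance of 1.37 Å at the reactant end of the path and an N1-C6 distance of 1.41 Å. The optimised transition state has a C3-O2 distance of 2.12 Å at the transition state. The forecast of 1.85 Å for C3-O2 is 0.27 Å shorter than the calculated value. The other breaking bond appears with an N1-C6 distance of 1.90 Å. The forecast of 2.05 Å for N1-C6 is 0.15 Å longer than the calculated value and counts as a hit. But the forecast that N1-C6 would be the longer breaking bond does not hold: C3-O2 is the longer.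

For what comes next, the bond orders are of Wiberg's kind, in the IAO basis and the charges are IAO charges, at B3LYP-D3(BJ)/def2-SVP. The breaking pair shows C3-O2 with a bond order of 0.22 at the transition state and N1-C6 with a bond order of 0.39. In the drawing, C3-N8 ends as a triple bond and C6-O2 as a double bond. Among the bonds that survive the step stand C3-N8 with a bond order of 2.21 and C6-O2 with a bond order of 1.60.

How far have the breaking bonds come? C3-O2 stands at 79% of its change in bond order, and N1-C6 stands at 63% of its change in bond order. On average the two breaking bonds stand at 71% of their change in bond order, with a synchronicity of 0.89 at the transition state. Along the path the bonds change in one stage. As for the position on the path, the blind forecast that the transition state would be central does not hold: the transition state is late.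

The charges can be read at the two ends of this stretch of the path. The oxygen that ends up in carbon dioxide has a charge of -0.30 e on O2 at the reactant end of the path and a charge of -0.43 e on O2 at the transition state. The carbon that leaves with it shows a charge of 0.56 e on C6 at the reactant end of the path and a charge of 0.61 e on C6 at the transition state. The methyl-bearing carbon of the ring has a charge of 0.33 e on C3 at the reactant end of the path and a charge of 0.28 e on C3 at the transition state.

What remains is the energy of the step. Unless something else is named, barriers are counted from the minimum at the reactant end of the path and given in electronic energy, in the gas phase, at ωB97M-V/def2-TZVP//B3LYP-D3(BJ)/def2-SVP. For the overall change the calculation sets out a 31.7 kcal/mol reaction energy between the minima at the two ends of the path, in electronic energy at ωB97M-V/def2-TZVP//B3LYP-D3(BJ)/def2-SVP in the gas phase. For the climb it arrives at a 52.7 kcal/mol barrier above the minimum at the reactant end of the path, in electronic energy at ωB97M-V/def2-TZVP//B3LYP-D3(BJ)/def2-SVP in the gas phase. The blind forecast of 37.0 kcal/mol for the barrier in electronic energy above the minimum at the reactant end of the path at ωB97M-V/def2-TZVP//B3LYP-D3(BJ)/def2-SVP in the gas phase lies 15.7 kcal/mol under the calculated value.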